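Which bonds does the step `CC(=O)[N-:1]/[N+:9](C)=[N:6]/C.C/[CH:2]=[CH:8]/OC(F)(F)F>>CC(=O)[N:1]1[N:9](C)[N:6](C)[C@@H:8](OC(F)(F)F)[C@@H:2]1C` make and break, and what do two calculations on it say for a further step of its class?

The step drawn here, read from left to right, is a 1,3-dipolar cycloaddition of an azimine to an alkene.

N6-C8 forms between the end nitrogen of the dipole that carries a methyl group and the alkene carbon that carries the trifluoromethoxy group. N1-C2 forms between the other end nitrogen, which carries the acetyl group, and the alkene carbon that carries a methyl group. N6-N9 drops to a single bond, and C8-C2 drops to a single bond. No pair of atoms comes apart.

On the left stands an open-chain azimine with N1, N9 and N6 in a row and N9 in the middle. N1 bears the formal negative charge and is bonded to the carbonyl carbon of the acetyl group. N9 bears the formal positive charge and a methyl group, and its double bond runs to N6. The partner is an alkene with one hydrogen on each of its two carbons: C2 also holds a methyl group, C8 holds the oxygen of the trifluoromethoxy group, and these two groups stand trans across the double bond as drawn.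

On the right stands one molecule. Its saturated five-membered ring holds three nitrogens in a row and two carbons. N1, N9 and N6 carry no formal charge there. C8 is now a stereocentre holding a hydrogen, the trifluoromethoxy oxygen, N6 and C2. C2 is a stereocentre too, holding a hydrogen, the methyl group, N1 and C8.

By reaction energy is meant the difference between the separate, relaxed molecules of the two sides; electronic energies in the gas phase are used throughout; the geometries come from B3LYP-D3(BJ)/def2-SVP and stay the same at both levels. From M06-2X/def2-TZVP to ωB97M-V/def2-TZVP this step's reaction energy goes from -45.4 kcal/mol to -47.8 kcal/mol, a shift of -2.4 kcal/mol. For this class (232 counted steps), the same change of level shifts the reaction energy by -2.1 kcal/mol in the median, by -2.6 kcal/mol to -1.2 kcal/mol in eight of ten; among those counted, this step lies inside that span. For a further step of this class, take 2.1 kcal/mol off its reaction energy at M06-2X/def2-TZVP to estimate the one at ωB97M-V/def2-TZVP, allowing 0.9 kcal/mol, as far as that span reaches from the median; such a margin covers the move from one level to the other and says nothing of the error left at the second. This step by the rule: -45.4 kcal/mol less 2.1 kcal/mol comes to -47.5 kcal/mol; at ωB97M-V/def2-TZVP the calculation gives -47.8 kcal/mol, 0.3 kcal/mol away, inside the margin.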